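How far is the barrier of this step corrected, and what margin do I keep on a further step of its class? Let us read the drawing from the left: `C[CH-:9]/[NH+:8]=[CH:5]/N.[CH4:3]>>C[CH:9]([NH:8][CH2:5]N)[CH3:3]`. Two molecules stand there. One is a chain of five non-hydrogen atoms, in which C9 bears a methyl group and one hydrogen and carries a formal negative charge. Its neighbour N8 bears one hydrogen and a formal positive charge. C5, joined to N8 by a double bond, bears one hydrogen and an amino group. The partner is methane, whose carbon C3 holds H3 and three further hydrogens. A carbon-carbon bond forms, a carbon-hydrogen bond forms, a carbon-hydrogen bond breaks and a carbon-nitrogen double bond becomes a single bond: this step and the other members of its class, steps that start from two molecules, taken from a public data set and computed anew, share this pattern of bonds. The sorting looks at the changing bonds and at which of them share an atom, at nothing beyond in the molecules; the members hold up to 10 non-hydrogen atoms. On this step, C3-H3 breaks and C9-C3 forms, a new bond that joins the methane carbon to the carbon with the formal negative charge. C5-H3 forms at the carbon with the amino group, and C5-N8 drops to a single bond. At the saddle point C9, C3, H3, C5 and N8 stand in a ring of five atoms. The product, `C[CH:9]([CH3:3])[NH:8][CH2:5]N`, carries no formal charge: C9 now bears two methyl groups, C5 bears two hydrogens beside its amino group, and N8 has single bonds to both carbons. The two barriers are taken from the separated molecules; one level serves throughout, B3LYP-D3(BJ)/def2-SVP in the gas phase, for geometries and harmonic frequencies too; in this class two molecules meet at the saddle point. At absolute zero the vibrations still hold energy, the zero-point energy; its change up to the saddle point corrects the electronic barrier. This step's barrier goes from 37.1 kcal/mol in electronic energy to 36.7 kcal/mol with zero-point energy: by -0.4 kcal/mol. In the 64 steps counted for this class the median correction is -0.9 kcal/mol, four in five from -1.6 kcal/mol to -0.2 kcal/mol; this step's correction lies inside that range. On a further step of the class take 0.9 kcal/mol off the electronic barrier and keep a margin of 0.7 kcal/mol: that held in at least four of five counted steps. What the median correction gives here, 36.2 kcal/mol, misses the computed 36.7 kcal/mol by 0.5 kcal/mol: inside the margin.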